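Let us write the step on the board: `BrC=[C:1]=[O:7].CO[C:2](C)=[C:5]=O>>CO[C@:2]1(C)/[C:1](=C\Br)[O:7][C:5]1=O`. On the left, C1 is the central carbon of a ketene, with O7 on it and, next door, a carbon bearing bromine and hydrogen. In the partner, C5 is the central ketene carbon, and C2 beside it carries a methoxy group and a methyl group. The product as drawn holds a four-membered ring with one oxygen in it. So C2-C1 forms and C5-O7 forms as new bonds, while C2-C5 drops to a single bond and C1-O7 drops to a single bond. C1 keeps its bromine-bearing carbon as an exocyclic double bond, and C5 keeps its own oxygen as a carbonyl.

The step drawn here, read from left to right, is a [2+2] cycloaddition of two ketenes to a 4-alkylidene beta-lactone (the diketene type).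

How high is the barrier to this step? And when we quote it, does the saddle point give us one number or several?

Our convention for the board is this: the level is ωB97M-V/def2-TZVP//B3LYP-D3(BJ)/def2-SVP in the gas phase and the energies are given in electronic energy, unless something else is named; a barrier is counted from the separated molecules. In the calculation, the step has a 15.5 kcal/mol barrier in electronic energy above the separated molecules at ωB97M-V/def2-TZVP//B3LYP-D3(BJ)/def2-SVP in the gas phase.

Now we let the molecules carry their zero-point vibrations. That brings us to a 16.5 kcal/mol barrier in electronic energy with zero-point energy above the separated molecules at ωB97M-V/def2-TZVP//B3LYP-D3(BJ)/def2-SVP in the gas phase.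

By the enthalpy of activation we mean the enthalpy of the saddle point minus that of the starting molecules: electronic energy with the zero-point and thermal energy added. For our step, the computed figure is a 15.9 kcal/mol barrier in enthalpy above the separated molecules at ωB97M-V/def2-TZVP//B3LYP-D3(BJ)/def2-SVP in the gas phase.

Next we turn to free energy, with every low mode treated as harmonic. The step now carries a 29.3 kcal/mol barrier in free energy (harmonic, 1 atm) above the separated molecules at ωB97M-V/def2-TZVP//B3LYP-D3(BJ)/def2-SVP in the gas phase.

What happens when the low modes are treated after Grimme? We arrive at a 30.0 kcal/mol barrier in free energy (low modes after Grimme, 1 atm) above the separated molecules at ωB97M-V/def2-TZVP//B3LYP-D3(BJ)/def2-SVP in the gas phase.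

Last, we change the standard state. With harmonic modes, the step has a 27.4 kcal/mol barrier in free energy (harmonic, 1 M) above the separated molecules at ωB97M-V/def2-TZVP//B3LYP-D3(BJ)/def2-SVP in the gas phase. With the modes after Grimme, it has a 28.1 kcal/mol barrier in free energy (low modes after Grimme, 1 M) above the separated molecules at ωB97M-V/def2-TZVP//B3LYP-D3(BJ)/def2-SVP in the gas phase.

Where does the step lead? The path ends at a -37.4 kcal/mol reaction energy in electronic energy between the minima at the two ends of the path at ωB97M-V/def2-TZVP//B3LYP-D3(BJ)/def2-SVP in the gas phase. A second figure for the same two ends is a -35.0 kcal/mol reaction energy in electronic energy between the minima at the two ends of the path at B3LYP-D3(BJ)/def2-SVP in the gas phase.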